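`CS[C@@H]1C[C@:6]2(c3ccccc3)[N:3]=[CH:9][C@H:2]1[N:1]=[N:5]2>>CS[C@@H]1C[C:6](c2ccccc2)=[N:3][CH:9]=[CH:2]1.[N:1]#[N:5]`

`CS[C@@H]1C[C@:6]2(C)[N:3]=[CH:9][C@H:2]1[N:1]=[N:5]2>>CS[C@@H]1C[C:6](C)=[N:3][CH:9]=[CH:2]1.[N:1]#[N:5]`

Taken from left to right as drawn, each of the two reactions is a retro-Diels-Alder loss of dinitrogen from the bridged adduct of an azine and an alkene or allene.

The single change between the two structures is the group on C6: the phenyl member has a phenyl group there, the methyl member a methyl group. On the left-hand side of each reaction stands one bridged molecule. Its bridgeheads are C6 and C2, and three bridges link them: N5 and N1, joined by a double bond; N3 and C9, joined by a double bond; and a pair of carbons, one a methylene and the other bearing the methylthio group. On the right-hand side stand two molecules: dinitrogen and a six-membered ring with one nitrogen in it. The bond changes are the same in both members. C6-N5 and N1-C2 are gone, so N5 and N1 stand apart as dinitrogen, and N5-N1 rises to a triple bond. In the ring, C6-N3 rises to a double bond, C2-C9 rises to a double bond, and C9-N3 drops to a single bond. On the left-hand side, the phenyl or methyl group sits directly on C6, a bridgehead and an atom whose bonds change. N5 and N3 are the neighbours of C6, C9 and N1 stand two bonds from C6, and C2 stands three. On the right-hand side, the group sits on C6 as a carbon of the C6-N3 double bond, with C9 two bonds from C6 and C2 three.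

The structures of reactants and products were optimised once, in the gas phase, and both media use them; for both members the reaction energy is taken between the separate, relaxed molecules of the two sides, right-hand side less left-hand side; only the medium changes; the reaction energies stay electronic and at B3LYP-D3(BJ)/def2-SVP; two reaction energies within 1.0 kcal/mol of each other are too close to call; otherwise the more negative one is named as the lower.

For the reaction energy in the gas phase the calculation returns -39.1 kcal/mol for the phenyl member and -35.2 kcal/mol for the methyl member; the two differ by 3.9 kcal/mol, with the phenyl member the lower.

The reaction energies in a conductor-like polarizable continuum model of acetonitrile are -36.5 kcal/mol (the phenyl member) and -32.7 kcal/mol (the methyl member), so that the phenyl member lies 3.8 kcal/mol lower.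

On paper, the methyl member's reaction forwards and the phenyl member's backwards add up to an exchange, whose energy is the methyl member's reaction energy less the phenyl member's.

On going from the gas phase to the conductor-like model of acetonitrile the reaction energy of the phenyl member shifts by +2.6 kcal/mol, the one of the methyl member by +2.5 kcal/mol; the difference was +3.9 kcal/mol and becomes +3.8 kcal/mol: a change of 0.1 kcal/mol.

For this class the count runs over 416 pairs, which draw on 385 reactions: the median sizes are 2.4 kcal/mol for the shift of a reaction energy and 0.3 kcal/mol for the change of a difference; in eight pairs out of ten the change stays at 0.7 kcal/mol or less; a lower member can be named in the gas phase in 191 pairs: in the conductor-like model of acetonitrile the same member is lower in 157, the other in none, and the call is too close in 34; this pair is one of the pairs counted for the class.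

On a further pair from this class, the difference in the gas phase is kept as the estimate in the conductor-like model of acetonitrile, with 0.7 kcal/mol either way covering eight cases out of ten; the ranking is kept in 157 of 191 ranked pairs; a difference changes by 0.3 kcal/mol in the median, a reaction energy on its own shifts by 2.4 kcal/mol: at least twice as much; whether the continuum model is right in itself, these counts do not say.

For this pair the rule is off by 0.1 kcal/mol, a miss within the 0.7 kcal/mol that covers eight pairs in ten; in the gas phase as in the conductor-like model of acetonitrile, the lower reaction energy belongs to the phenyl member.

How often such an estimate holds was counted on some computed cases of the class; for further cases it may hold less often.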